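`C[N:6]=[N+:1]=[N-:4].COc1cccc([C:2]#[CH:3])c1>>COc1cccc(-[c:2]2[n:4][n:1][n:6](C)[cH:3]2)c1`

`C[N:6]=[N+:1]=[N-:4].c1coc([C:2]#[CH:3])n1>>C[n:6]1[n:1][n:4][c:2](-c2ncco2)[cH:3]1`

The two reactions shown share their class: either one, taken from left to right as drawn, is a 1,3-dipolar cycloaddition of an azide to an alkyne.

The 3-methoxyphenyl member and the oxazol-2-yl member share their azide on the left-hand side: methyl azide, a chain of three nitrogens in the order N6, N1, N4, with the methyl group on N6, a formal plus charge on N1 and a formal minus charge on N4. Beside it each member has a terminal alkyne, with a triple bond between C2 and C3 and the hydrogen on C3. On the right-hand side of each stands a single molecule, built around a five-membered ring of C2, N4, N1, N6 and C3, and the formal charges are gone. That ring has two bonds that the left-hand side lacks: N6-C3 and N4-C2. The triple bond between C3 and C2 is gone, and those two atoms are neighbours in the ring. The one changed group is the substituent on C2: a 3-methoxyphenyl group in one member, an oxazol-2-yl group in the other. On the left-hand side it sits directly on C2, an atom whose bonds change. On the right-hand side it sits on that same atom, a ring carbon bonded to N4 and C3.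

A difference of 1.0 kcal/mol or less is too close to call; above that, the lower reaction energy is the more negative or less positive one; both reaction energies are defined alike: the difference between the separate, relaxed molecules of the two sides, with the left-hand side subtracted; neither the kind of energy nor the medium changes: each number is an electronic reaction energy in the gas phase; the structures of reactants and products were optimised once, at B3LYP-D3(BJ)/def2-SVP, and both levels use them.

At M06-2X/def2-TZVP, -73.3 kcal/mol is computed as the reaction energy of the 3-methoxyphenyl member, -76.4 kcal/mol as that of the oxazol-2-yl member; the oxazol-2-yl member's reaction energy is the lower of the two, by 3.1 kcal/mol.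

For the reaction energy at ωB97M-V/def2-TZVP the calculation returns -76.5 kcal/mol for the 3-methoxyphenyl member and -79.3 kcal/mol for the oxazol-2-yl member; the oxazol-2-yl member's reaction energy is the lower of the two, by 2.8 kcal/mol.

The difference, the oxazol-2-yl member's reaction energy less the 3-methoxyphenyl member's, is what a formal exchange would cost or give: the oxazol-2-yl member's reaction forwards together with the 3-methoxyphenyl member's backwards.

The shifts from M06-2X/def2-TZVP to ωB97M-V/def2-TZVP are -3.2 kcal/mol (the 3-methoxyphenyl member) and -2.9 kcal/mol (the oxazol-2-yl member); the difference was -3.1 kcal/mol and becomes -2.8 kcal/mol: a change of 0.3 kcal/mol.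

From 327 reactions of this class 420 pairs were formed and counted: signs aside, the median is 3.4 kcal/mol for a reaction energy's shift and 0.2 kcal/mol for a difference's change, and 0.4 kcal/mol bounds the change in eight pairs out of ten; a lower member is named at M06-2X/def2-TZVP in 291 pairs; at ωB97M-V/def2-TZVP that member stays lower in 268, gives way in none, and the call is too close in 23; this pair is part of that count.

For a pair of the class that was not counted, carry the difference at M06-2X/def2-TZVP over unchanged; eight times out of ten the difference at ωB97M-V/def2-TZVP lies within 0.4 kcal/mol of that; in 268 of the 291 ranked pairs the lower member stays the same; single reaction energies are shifted at least twice as much, 3.4 kcal/mol against 0.2 kcal/mol in the median; the 0.4 kcal/mol reflects how the differences scatter, not how accurate either level is.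

This pair: a change of 0.3 kcal/mol in the difference, within the 0.4 kcal/mol that covers eight pairs in ten; at M06-2X/def2-TZVP as at ωB97M-V/def2-TZVP, the lower reaction energy belongs to the oxazol-2-yl member.

How often such an estimate holds was counted on some computed cases of the class; for further cases it may hold less often.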